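As drawn in `COc1ccc([C-:2]([CH:9]=[CH2:1])[N+:7](C)=[CH2:3])cc1>>COc1ccc([C:2]2=[CH:9][CH2:1][CH2:3][N:7]2C)cc1`, the carbon C2 of the reactant carries the formal negative charge and a para-methoxyphenyl group, and it stands between the vinyl group, C9 and C1, and the nitrogen N7, which carries the formal positive charge, a methyl group and a double bond to the methylene carbon C3. The step drawn here, read from left to right, is a 1,5-electrocyclisation of a C-vinyl azomethine ylide. The reactant `[CH2:1]=[CH:9][C-:2](c1ccc(OC)cc1)[N+:7](=[CH2:3])C` is an open chain of five reacting atoms, in the sequence C1, C9, C2, N7, C3, with a methylene carbon at each of its two ends. Neither methylene end bears a substituent. The product `COc1ccc([C:2]2=[CH:9][CH2:1][CH2:3][N:7]2C)cc1` has no formal charge on any atom, and it holds a five-membered ring made up of C2, C9, C1, C3 and N7. C1-C3 forms as a single bond joining the two methylene ends. No bond of the reactant is gone from the product as drawn. C2-C9 rises to a double bond, N7-C3 drops to a single bond, and C9-C1 drops to a single bond. The ring nitrogen N7 now has three single bonds, to C2, to C3 and to the methyl carbon.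

The energies are electronic, in the gas phase; a reaction energy is the difference between the reactant and the product, each at its lowest located minimum; the geometries come from B3LYP-D3(BJ)/def2-SVP and stay the same at both levels. From B3LYP-D3(BJ)/def2-SVP to ωB97M-V/def2-TZVP this step's reaction energy goes from -39.0 kcal/mol to -47.0 kcal/mol: a shift of -8.0 kcal/mol. Over 124 counted steps of this class, the shift has its median at -6.4 kcal/mol; -8.1 kcal/mol to -3.9 kcal/mol holds eight of ten; this step is among those counted and lies inside that span. With a further step of this class in hand, take 6.4 kcal/mol off its reaction energy at B3LYP-D3(BJ)/def2-SVP to estimate the one at ωB97M-V/def2-TZVP, usually to within 2.5 kcal/mol, that span's farthest reach from its median; such a margin covers the move from one level to the other and says nothing of the error left at the second. On this step: -39.0 kcal/mol less 6.4 kcal/mol gives -45.4 kcal/mol; at ωB97M-V/def2-TZVP the calculation gives -47.0 kcal/mol; the difference, 1.6 kcal/mol, is inside the margin.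

How often such an estimate holds was counted on some computed cases of the class; for further cases it may hold less often.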